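The reaction as drawn is `C=C/[CH:1]=[N+:8](/C)[O-:3].CO/[CH:9]=[CH:7]/C#N>>C=C[C@@H:1]1[N:8](C)[O:3][C@@H:7](C#N)[C@@H:9]1OC`. C1 carries a vinyl group and one hydrogen, and it is double-bonded to N8. N8 bears a methyl group and O3, and O3 has a formal negative charge against the formal positive charge on N8. On the other molecule, C9 carries a methoxy group and C7 a cyano group, and these two carbons share a double bond.

The step drawn here, read from left to right, is a 1,3-dipolar cycloaddition of a nitrone to an alkene.

The bonds C1-C9 and O3-C7 form, while C1-N8 and C9-C7 each drop to a single bond. The product `C=C[C@H]1[C@@H](OC)[C@H](C#N)ON1C` holds a five-membered ring.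

The forecaster reasoned that delocalization into the vinyl group on C1 would lower the reactivity of the nitrone. The forecaster expected a barrier above those of the simplest parent systems because of the methoxy donor on the alkene and the extra conjugating vinyl group. For the overall change the forecaster expected energy to be released because two pi bonds would be traded for two sigma bonds. It reasoned that lost conjugation at the vinyl group and across the alkene would trim that release.

The barrier is the first question. For what comes now, unless something else is named, an energy here is an electronic energy at ωB97M-V/def2-TZVP on geometries from B3LYP-D3(BJ)/def2-SVP in the gas phase and a barrier is counted from the separated molecules. The endo transition state carries a barrier that comes to 23.5 kcal/mol above the separated molecules, in electronic energy at ωB97M-V/def2-TZVP//B3LYP-D3(BJ)/def2-SVP in the gas phase. The blind forecast of 15.0 kcal/mol for the barrier in electronic energy above the separated molecules at ωB97M-V/def2-TZVP//B3LYP-D3(BJ)/def2-SVP in the gas phase lies 8.5 kcal/mol under the calculated value.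

Zero-point energy is the vibrational energy that a molecule retains in its lowest vibrational state. Counting that term, the step shows a barrier that comes to 24.4 kcal/mol above the separated molecules, in electronic energy with zero-point energy at ωB97M-V/def2-TZVP//B3LYP-D3(BJ)/def2-SVP in the gas phase. Enthalpy is the next kind, with a barrier that comes to 23.7 kcal/mol above the separated molecules, in enthalpy at ωB97M-V/def2-TZVP//B3LYP-D3(BJ)/def2-SVP in the gas phase. Going from electronic energy to enthalpy at B3LYP-D3(BJ)/def2-SVP in the gas phase moves the barrier, counted from the separated molecules, by 0.2 kcal/mol: the two values count as about the same. In free energy, the harmonic treatment of the vibrations yields a barrier that comes to 37.9 kcal/mol above the separated molecules, in free energy (harmonic, 1 atm) at ωB97M-V/def2-TZVP//B3LYP-D3(BJ)/def2-SVP in the gas phase. Going from electronic energy to free energy (harmonic, 1 atm) at B3LYP-D3(BJ)/def2-SVP in the gas phase raises the barrier, counted from the separated molecules, by 14.4 kcal/mol. The treatment of the low modes comes next and yields a barrier that comes to 38.3 kcal/mol above the separated molecules, in free energy (low modes after Grimme, 1 atm) at ωB97M-V/def2-TZVP//B3LYP-D3(BJ)/def2-SVP in the gas phase. The standard state is the remaining choice. With the harmonic treatment, the step shows a barrier that comes to 36.0 kcal/mol above the separated molecules, in free energy (harmonic, 1 M) at ωB97M-V/def2-TZVP//B3LYP-D3(BJ)/def2-SVP in the gas phase. With the low modes treated, the step shows a barrier that comes to 36.4 kcal/mol above the separated molecules, in free energy (low modes after Grimme, 1 M) at ωB97M-V/def2-TZVP//B3LYP-D3(BJ)/def2-SVP in the gas phase.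

Where the step leads is the last question. The path closes with a reaction energy that comes to -3.5 kcal/mol between the minima at the two ends of the path, in electronic energy at ωB97M-V/def2-TZVP//B3LYP-D3(BJ)/def2-SVP in the gas phase. The same pair of structures has a reaction energy that comes to 6.5 kcal/mol between the minima at the two ends of the path, in electronic energy at B3LYP-D3(BJ)/def2-SVP in the gas phase. The separate molecules show a reaction energy that comes to -17.9 kcal/mol between the separate, relaxed molecules of the two sides, in electronic energy at ωB97M-V/def2-TZVP//B3LYP-D3(BJ)/def2-SVP in the gas phase. On the reaction energy, the blind forecast of -25.0 kcal/mol for the reaction energy in electronic energy between the separate, relaxed molecules of the two sides at ωB97M-V/def2-TZVP//B3LYP-D3(BJ)/def2-SVP in the gas phase lies 7.1 kcal/mol under the calculated value.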